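Student: What happens at the reacting atoms in `CCC(=O)[N-:9][N+:2](C)=[CH2:7].Br[C:8]#[CH:6]>>CCC(=O)[N:9]1[N:2](C)[CH2:7][C:8](Br)=[CH:6]1`?

Tutor: Start with what sits on those atoms. In the left-hand molecule, `[CH2:7]=[N+:2](C)[N-:9]C(=O)CC`, N9 bears the formal negative charge and a propanoyl group, whose carbonyl carbon is bonded straight to it. N9 is joined to N2, which bears the formal positive charge and a methyl group. N2 is doubly bonded to C7, a methylene end with two hydrogens. The other molecule, `[CH:6]#[C:8]Br`, is bromoethyne: C8 bears the bromine, C6 bears a hydrogen, and a triple bond joins them.

As drawn, from left to right, this step is a 1,3-dipolar cycloaddition of an azomethine imine to an alkyne.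

Two bonds form: C7-C8 forms between the methylene carbon and the bromine-bearing carbon, and N9-C6 forms between the acylated nitrogen and the hydrogen-bearing carbon. C7-N2 drops to a single bond, and C8-C6 drops to a double bond. No atom leaves either molecule, and both formal charges are gone on the product side. The product, `CCC(=O)[N:9]1[CH:6]=[C:8](Br)[CH2:7][N:2]1C`, is one neutral molecule with a five-membered ring of N9, N2, C7, C8 and C6.

The energies are electronic, in the gas phase; only the level of the energy changes: the geometries are those of B3LYP-D3(BJ)/def2-SVP; each reaction energy is taken between the separate, relaxed molecules of the two sides. From B3LYP/def2-SVP to B3LYP-D3(BJ)/def2-SVP this step's reaction energy goes from -61.9 kcal/mol to -69.4 kcal/mol; that is a shift of -7.5 kcal/mol. For this class (137 counted steps), the shift has its median at -7.9 kcal/mol; -9.4 kcal/mol to -6.8 kcal/mol holds eight of ten; this step, one of those counted, lies inside that span. On a further step of the class, take 7.9 kcal/mol off the value at B3LYP/def2-SVP, and the result estimates its reaction energy at B3LYP-D3(BJ)/def2-SVP, allowing 1.5 kcal/mol, as far as that span reaches from the median; that margin is on the change of level alone. Applied to this step, the rule turns -61.9 kcal/mol into -69.8 kcal/mol (less 7.9 kcal/mol); at B3LYP-D3(BJ)/def2-SVP the calculation gives -69.4 kcal/mol, a gap of 0.4 kcal/mol, inside the margin.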